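Reading the drawn structures first. In `O=[C:5]=[CH:2]Cl` the carbon C2 carries one chlorine and one hydrogen and is double-bonded to C5, and C5 has its second double bond to the ketene oxygen. In `[O:6]=[CH:8]CCc1ccccc1` the aldehyde carbon C8 carries one hydrogen and the phenethyl chain, two methylene groups and then a phenyl ring, and it is double-bonded to O6. So the chlorine sits right on one reacting carbon and the chain right on the other. The full labelled change is `O=[C:5]=[CH:2]Cl.c1ccc(CC[CH:8]=[O:6])cc1>>O=[C:5]1[C@H:2](Cl)[C@H:8](CCc2ccccc2)[O:6]1`.

Two bonds form, C2-C8 and C5-O6, while C2-C5 and C8-O6 each drop to a single bond. The product is a four-membered lactone. Both paths make and change exactly these bonds, so the fork lies elsewhere: in the relative placement of the chlorine on C2 and the phenethyl chain on C8. One path ends in the cis lactone `O=C1O[C@@H](CCc2ccccc2)[C@H]1Cl`, the other in the trans lactone `O=C1O[C@H](CCc2ccccc2)[C@H]1Cl`.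

The forecaster pictured the chain being pushed toward the chlorine side of the ketene as the aldehyde came in. The forecaster reasoned that the two groups would then end up on the same face of the ring. It thought that the small chlorine would add only a limited penalty in the cis transition state. The forecaster argued that the lone pairs of chlorine could interact favourably with positive character developing on C8. The forecaster thought that the chain could make a stabilizing contact with the ketene carbonyl, and that the trans approach would give up these contacts. The forecaster expected that the cis lactone path would have the lower barrier. It judged that the groups were too small for a wide gap, and it guessed a figure for that gap.

Energies start here: unless something else is named, an energy here is an electronic energy at ωB97M-V/def2-TZVP on geometries from B3LYP-D3(BJ)/def2-SVP in the gas phase, and a barrier is counted from the separated molecules. The blind forecast that the cis lactone path would have the lower barrier does not hold: the barrier in electronic energy above the separated molecules at ωB97M-V/def2-TZVP//B3LYP-D3(BJ)/def2-SVP in the gas phase on the cis lactone path, 17.6 kcal/mol, is higher than that on the trans lactone path, 15.8 kcal/mol. As for the size of the difference, the blind forecast of 1.5 kcal/mol for the gap by which the cis lactone path would lie below the other, both barriers taken in electronic energy above the separated molecules at ωB97M-V/def2-TZVP//B3LYP-D3(BJ)/def2-SVP in the gas phase, came out 3.3 kcal/mol too large.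

Now to the transition states themselves. For what follows, bond orders are Wiberg bond orders in the IAO basis, at B3LYP-D3(BJ)/def2-SVP. The cis lactone path comes first. Its optimised saddle point has lengths of 2.36 Å for C2-C8 and 1.77 Å for C5-O6 at the transition state of the cis lactone path. Alongside those lengths stands a synchronicity of 0.80 at the transition state of the cis lactone path. In terms of bond order, the two forming bonds have made 34% of their change in bond order on average at the transition state of the cis lactone path.

Over to the other path. Its optimised saddle point has lengths of 2.45 Å for C2-C8 and 1.67 Å for C5-O6 at the transition state of the trans lactone path. Alongside those lengths stands a synchronicity of 0.69 at the transition state of the trans lactone path. Again in terms of bond order, the two forming bonds have made 39% of their change in bond order on average at the transition state of the trans lactone path.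

Where along the reaction do these saddle points sit? The transition state is early in both paths.

Between the two paths, the calculation says that the trans lactone path is favoured over the cis lactone path, of the paths computed, and the barrier in electronic energy above the separated molecules at ωB97M-V/def2-TZVP//B3LYP-D3(BJ)/def2-SVP in the gas phase of the trans lactone path lies 1.8 kcal/mol below that of the cis lactone path. For comparison, a second pair of barriers: the barrier in electronic energy above the separated molecules at B3LYP-D3(BJ)/def2-SVP in the gas phase on the cis lactone path, 12.7 kcal/mol, is higher than that on the trans lactone path, 10.4 kcal/mol.

What about the two products? The reaction energy in electronic energy between the separate, relaxed molecules of the two sides at ωB97M-V/def2-TZVP//B3LYP-D3(BJ)/def2-SVP in the gas phase on the cis lactone path, -39.0 kcal/mol, and that on the trans lactone path, -39.4 kcal/mol, are about the same.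

Now the transition states side by side, one question at a time. How synchronous is the making of the two bonds on each path? The synchronicity at the transition state of the cis lactone path, 0.80, is larger than that at the transition state of the trans lactone path, 0.69. How far have the forming bonds come? The mean share of their change in bond order that the two forming bonds have made at the transition state of the cis lactone path, 34%, and that at the transition state of the trans lactone path, 39%, are about the same. The carbon-carbon distance next: C2-C8 at the transition state of the trans lactone path, 2.45 Å, is longer than that bond at the transition state of the cis lactone path, 2.36 Å. Then the carbon-oxygen distance: C5-O6 at the transition state of the trans lactone path, 1.67 Å, is shorter than that bond at the transition state of the cis lactone path, 1.77 Å.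

Does the C5-O6 distance at the transition state go along with the barrier here?

In this pair the lower barrier in electronic energy above the separated molecules at ωB97M-V/def2-TZVP//B3LYP-D3(BJ)/def2-SVP in the gas phase goes with the shorter C5-O6 distance at the transition state.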